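A chlorinated benzene ring sits on one end of the azide, and a methyl group and a bromine sit on the two ends of the alkyne: `Clc1cccc([N:2]=[N+:5]=[N-:8])c1.C[C:3]#[C:9]Br>>C[c:3]1[n:2](-c2cccc(Cl)c2)[n:5][n:8][c:9]1Br`. The step drawn here, read from left to right, is a 1,3-dipolar cycloaddition of an azide to an alkyne. On the left stand two separate molecules. The azide is an aryl azide, a chain of three nitrogens: N2 is bonded to a ring carbon, N5 in the middle carries the formal positive charge, and terminal N8 carries the formal negative charge. The chlorine stands meta to the ring carbon that bears N2. The other molecule is a bromoalkyne with three carbons: C3 carries the methyl group, C9 carries the bromine, and a triple bond joins C3 and C9. On the right stands one neutral molecule, a triazole. It holds a five-membered ring of three nitrogens and two carbons. Two bonds are new: N2-C3 forms between the nitrogen with the aryl ring and the carbon with the methyl group, and N8-C9 forms between the terminal nitrogen and the carbon with the bromine. No bond breaks as drawn. C3-C9 is a triple bond on the left and a ring bond on the right. In the product, the aryl ring on N2 and the methyl group on C3 stand on neighbouring ring atoms, and the bromine on C9 has N8 as its ring neighbour. The comparison is of electronic energies in the gas phase; each reaction energy is taken between the separate, relaxed molecules of the two sides; only the level of the energy changes: the geometries are those of B3LYP-D3(BJ)/def2-SVP. From M06-2X/def2-TZVP to ωB97M-V/def2-TZVP this step's reaction energy goes from -69.1 kcal/mol to -73.9 kcal/mol: the reaction energy shifts by -4.8 kcal/mol. Among the 427 steps counted for this class, the median shift is -3.5 kcal/mol and eight of ten fall between -4.5 kcal/mol and -3.1 kcal/mol; this step, one of those counted, lies under that span. For a further step of this class, its reaction energy at M06-2X/def2-TZVP less 3.5 kcal/mol stands for the one at ωB97M-V/def2-TZVP, usually to within 1.0 kcal/mol, as far as that span reaches from the median; the margin is on the shift between the two levels alone, not on how accurate either level is. This step by the rule: -69.1 kcal/mol less 3.5 kcal/mol comes to -72.6 kcal/mol; at ωB97M-V/def2-TZVP the calculation gives -73.9 kcal/mol; the difference, 1.3 kcal/mol, is outside the margin.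

How often such an estimate holds was counted on some computed cases of the class; for further cases it may hold less often.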